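Student: How close does a forecast made from the structures alone come to this transition state?

Tutor: Begin with what the forecaster could see, and what it could not. It could see the structures, the bonds that change, the level and the medium, and it could see no number from the calculation. The drawing in front of it was this: `[CH3:5][OH:8].C/[N:9]=[CH:2]/C1OCCO1>>[CH2:5]=[O:8].C[NH:9][CH2:2]C1OCCO1`. As drawn, from left to right, this step is an uncatalysed transfer of two hydrogens from an alcohol to an imine. Partner A is `[CH3:5][OH:8]`, which bears H5, C5, H8 and O8, and partner B is `C/[N:9]=[CH:2]/C1OCCO1`, which bears C2 and N9.

Read the labels with care. H5 leaves C5 and ends on C2, and H8 leaves O8 and ends on N9. H5-C5 and O8-H8 break, while H5-C2 and H8-N9 form. C5-O8 rises to a double bond and C2-N9 drops to a single bond. A methyl group stands on N9. The other end of partner B carries a five-membered ring with two oxygens.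

Now follow the forecaster. The forecaster reasoned that H5 would go over as a hydride-like hydrogen and H8 as a proton. It judged that the hydride part would be the costly one. It reasoned that this hydrogen would have to leave a carbon with no strong donor to stabilize the developing carbonyl, and that this cost would decide the barrier. The forecaster expected the hydride motion to lead at the saddle point. It thought the proton transfer would lag, with O8-H8 stretched moderately. The forecaster pictured H5-C5 as the more stretched of the two. The forecaster guessed a figure for the barrier and for each of these two lengths. It reasoned that a step close to thermoneutral and slightly endothermic would have its transition state near the middle of the path. It concluded that the transition state would be central.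

Now open the calculation, and take the energy of the climb before the geometry. Barriers are counted from the separated molecules; unless something else is named they are given in electronic energy, in the gas phase, at M06-2X/def2-TZVP//B3LYP-D3(BJ)/def2-SVP. For the split between the two partners, the 56.4 kcal/mol of electronic energy to distort partner A, the 11.1 kcal/mol of electronic energy to distort partner B and the electronic interaction energy of -49.8 kcal/mol between them add up to the barrier of 17.7 kcal/mol in electronic energy above the separated molecules at B3LYP-D3(BJ)/def2-SVP in the gas phase. For the methods side by side, on the geometries optimised at B3LYP-D3(BJ)/def2-SVP, the saddle point's and those of the minima on both sides, the barrier in electronic energy above the separated molecules in the gas phase comes to 17.7 kcal/mol at B3LYP-D3(BJ)/def2-SVP, 20.7 kcal/mol at B3LYP-D3(BJ)/6-31G(d), 29.7 kcal/mol at ωB97M-V/def2-TZVP, 27.9 kcal/mol at ωB97X-D/6-311+G(d,p) and 29.3 kcal/mol at M06-2X/def2-TZVP. The blind forecast of 36.0 kcal/mol for the barrier in electronic energy above the separated molecules at M06-2X/def2-TZVP//B3LYP-D3(BJ)/def2-SVP in the gas phase came out 6.7 kcal/mol too high.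

Next comes the geometry, beginning with the bond that H5 leaves. The calculation has H5-C5 measuring 1.11 Å at the reactant end of the path and H5-C5 measuring 1.29 Å at the transition state. The forecast of 1.40 Å for H5-C5 came out 0.11 Å too long. The bond that H8 leaves gives O8-H8 measuring 0.98 Å at the reactant end of the path and O8-H8 measuring 1.32 Å at the transition state. The forecast of 1.20 Å for O8-H8 came out 0.12 Å too short. The two new bonds at the saddle point show H5-C2 measuring 1.51 Å and H8-N9 measuring 1.17 Å. The product end of the path then has H5-C2 measuring 1.12 Å at the product end of the path and H8-N9 measuring 1.02 Å.

One question remains: how far has each bond come on its way? Bond orders can answer that. Charges are IAO charges and bond orders are Wiberg bond orders in the IAO basis, at B3LYP-D3(BJ)/def2-SVP. For H5, between its two carbons, H5-C5 has covered 39% of the way to its product bond order at the transition state, and H5-C2 has covered 37% of the way to its product bond order. For H8, between oxygen and nitrogen, O8-H8 has covered 60% of the way to its product bond order, and H8-N9 has covered 60% of the way to its product bond order. The blind forecast that the hydride would lead, with H5-C5 the more stretched bond, does not hold: the proton is further along. The four forming and breaking bonds have made 49% of their change in bond order on average, with a synchronicity of 0.85 at the transition state. Along the path the bonds change in one stage. The blind forecast that the transition state would be central holds: the saddle point is central.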